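In `CO[C:3](=[CH2:5])[N-:2][N+:1]#[C:9]C(F)(F)F>>CO[C:3]1=[N:2][N:1]=[C:9](C(F)(F)F)[CH2:5]1` the one bond that has to be made is C9-C5, and no bond is drawn as breaking. The rest is a reshuffle of bonds already in place. C3-C5 drops to a single bond. N2-C3 rises to a double bond. The triple bond C9-N1 ends up as a double bond. The methoxy group stays on C3 and the trifluoromethyl group stays on C9. The open chain carries a negative charge on N2 and a positive charge on N1. The product is a neutral five-membered ring with its two nitrogens side by side.

The step drawn here, read from left to right, is a 1,5-electrocyclisation of an N-vinyl nitrile imine.

Anyone planning around this step wants one number for the climb, but a barrier is a difference, and a difference needs a starting point and a method. That leaves three questions. How high is the saddle point? From which point on the reactant side is it counted? How far does the figure move when the method changes on the same structures?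

Start with the working convention. Here the level is ωB97M-V/def2-TZVP//B3LYP-D3(BJ)/def2-SVP in the gas phase, energies are told in electronic energy and a barrier is measured from the reactant at its lowest located minimum, save where something else is named. On that count the step carries a 14.4 kcal/mol barrier at ωB97M-V/def2-TZVP//B3LYP-D3(BJ)/def2-SVP in the gas phase, in electronic energy, above the reactant at its lowest located minimum.

Now the starting point. There is one molecule on the left, so there are no two partners to pull apart and no complex to count from. The reactant at its lowest located minimum is one zero. The minimum that the path itself runs down to on the reactant side is a starting point of its own. The same saddle point carries an 11.0 kcal/mol barrier at ωB97M-V/def2-TZVP//B3LYP-D3(BJ)/def2-SVP in the gas phase, in electronic energy, above the minimum at the reactant end of the path.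

Next comes the method, with the structures left alone. One set of structures, the saddle point and the minima on both sides as optimised at B3LYP-D3(BJ)/def2-SVP, gives a barrier in electronic energy above the reactant at its lowest located minimum in the gas phase of 16.0 kcal/mol at B3LYP-D3(BJ)/def2-SVP, 16.3 kcal/mol at PBE0-D3(BJ)/def2-SVP, 16.5 kcal/mol at ωB97X-D/def2-TZVP and 14.4 kcal/mol at ωB97M-V/def2-TZVP. How far does each swap move the figure away from the method that built the geometries? For the first swap, in electronic energy in the gas phase, the change from B3LYP-D3(BJ)/def2-SVP to PBE0-D3(BJ)/def2-SVP//B3LYP-D3(BJ)/def2-SVP moves the barrier, counted from the reactant at its lowest located minimum, by 0.3 kcal/mol: the two values count as about the same. For the next one, in electronic energy in the gas phase, the change from B3LYP-D3(BJ)/def2-SVP to ωB97X-D/def2-TZVP//B3LYP-D3(BJ)/def2-SVP moves the barrier, counted from the reactant at its lowest located minimum, by 0.5 kcal/mol: the two values count as about the same.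

Last, where does the step lead? The step has a -50.4 kcal/mol reaction energy at B3LYP-D3(BJ)/def2-SVP in the gas phase, in electronic energy, between the minima at the two ends of the path. The same step has a -62.2 kcal/mol reaction energy at ωB97M-V/def2-TZVP//B3LYP-D3(BJ)/def2-SVP in the gas phase, in electronic energy, between the minima at the two ends of the path.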